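The forecaster saw the drawn structures and the bonds that change. It saw no energy, no length and no bond order from the calculation.

The reaction as drawn is `CC[C@H](c1ccn(-c2ccc(C(F)(F)F)cc2)n1)[N@@H+:9]([C@H](C)c1ccccc1)[C@:4](Oc1ccccc1)(OC(C)(C)C)[O-:5].c1c[nH:7][c:10](=[O:2])cc1>>c1c(ccc(C(F)(F)F)c1)-n1ccc([C@@H](CC)[N:9]([C@:4]([OH:5])(Oc2ccccc2)OC(C)(C)C)[C@H](C)c2ccccc2)n1.[c:10]1(cccc[n:7]1)[OH:2]`.

In the substrate, N9 bears H9 and a positive charge, and O5 on C4 bears a negative charge. In the pyridone, H7 sits on N7 and O2 sits on C10. O5-H7 and H9-O2 form, while N9-H9 and N7-H7 break. The step is a proton relay through 2-pyridone which converts a zwitterionic tetrahedral adduct into the neutral form.

What barrier should somebody name who has only these drawings? The forecaster reasoned that the separated charges of the substrate would be very poorly stabilised in the gas phase. It concluded that neutralising them should be strongly downhill, more than paying for the small cost of the hydroxypyridine form. A strongly downhill step should have an early, low barrier. The forecaster assumed that the cyclic arrangement would need little reorganisation. Zero-point and thermal corrections were expected to erode a barrier for proton motion.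

How should the two protons stand at the saddle point? The forecaster judged O5 to be much the stronger base, so H7 should run ahead of H9. The O5-H7 bond should be nearly formed, only slightly longer than a normal hydroxyl bond. The forecaster expected N7-H7 to be a stretched contact at the saddle point.

How high is the barrier in the calculation? Both geometries and energies were taken from a neural network potential, OrbMol v2. The scale is gas-phase free energy (low modes treated after Grimme, 1 atm and 298 K), from the minimum on the reactant side; at the start of the path the molecules form a single complex. The step as a whole comes with a 4.4 kcal/mol reaction energy between the minima at either end, the products staying together as one complex. At this level the step is uphill between those minima, so the guess that it would be strongly downhill did not hold. In the calculation the saddle point stands at a barrier of 5.2 kcal/mol. The blind guess of 3.0 kcal/mol for the barrier lies 2.2 kcal/mol under the calculated value. Only one starting arrangement and conformer of the partners was followed.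

Where does H9 stand at the saddle point? This proton is bonded to N9 in the reactant and to O2 in the product. The reactant side shows an N9-H9 separation of 1.04 Å at the reactant end of the path. The transition state has N9-H9 measuring 1.24 Å at the saddle point and an H9-O2 distance of 1.27 Å in the transition state. The product side has H9-O2 measuring 1.00 Å at the product end of the path. The bond orders are Wiberg values, by GFN2-xTB. The optimised transition state carries an N9-H9 bond order of 0.48 at the transition state and an H9-O2 bond order of 0.39.

What of the bonds that hold no proton? Away from the protons, the transition state has a C4-O5 bond order of 1.06, an N9-C4 bond order of 0.87 and an O2-C10 bond order of 1.28.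

Where, lastly, does H7 stand? This proton is bonded to N7 in the reactant and to O5 in the product. The reactant side shows N7-H7 of length 1.04 Å at the reactant end of the path. The computed transition state has N7-H7 at 1.58 Å in the transition state. The forecast of 1.50 Å for N7-H7 is 0.08 Å shorter than the calculated value. That same structure carries an N7-H7 bond order of 0.16.

On the oxygen side, the product shows O5-H7 of length 0.99 Å at the product end of the path. The transition state has an O5-H7 bond order of 0.70 at the transition state and an O5-H7 distance of 1.03 Å in the transition state. The forecast of 1.05 Å for O5-H7 is 0.02 Å longer than the calculated value. The potential mimics ωB97M-V/def2-TZVPD. The energy of the saddle point was lowered by three tenths of a kcal/mol, to agree with DFT on steps of this kind.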